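`Cl[C:5]1=[CH:1]CC[CH:4]=[CH:2]1.O=C(C(F)(F)F)[CH:9]=[CH2:7]`

Reading the drawing first. Chlorine sits on C5 of the six-membered ring, and C5 is bonded to C1 and C2, while C4 is bonded to C2. On the open-chain partner, C9 bears the trifluoroacetyl group and C7 is a bare methylene end.

The step as drawn is `Cl[C:5]1=[CH:1]CC[CH:4]=[CH:2]1.O=C(C(F)(F)F)[CH:9]=[CH2:7]>>O=C(C(F)(F)F)[C@H:9]1[C@H:1]2CC[C@H:4]([CH:2]=[C:5]2Cl)[CH2:7]1`.

The step drawn here, read from left to right, is a Diels-Alder reaction.

Two bonds form, C1-C9 and C4-C7. C5-C2 rises to a double bond, and C1-C5, C2-C4 and C9-C7 each drop to a single bond. This path is exo, with the trifluoroacetyl carbonyl group s-cis to the C9-C7 double bond, and the reacting atoms form a ring of six atoms at the transition state.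

The forecaster reasoned that the trifluoromethyl ketone should make the alkene a very reactive partner. It thought the chlorine on C5 would barely touch the reacting ends. It assumed the ring would pay hardly any cost to reach the reactive shape. The barrier in electronic energy was thought to follow from these points. The forecaster reasoned that trading two pi bonds for two sigma bonds should release energy, and that the lost enone conjugation and the cost of the bicycle should temper it.

Now for what "the barrier" means here. For everything below, unless something else is named, an energy here is an electronic energy at ωB97M-V/def2-TZVP on geometries from B3LYP-D3(BJ)/def2-SVP in the gas phase and a barrier is counted from the separated molecules. On that footing the calculation places the saddle point at a 15.1 kcal/mol barrier above the separated molecules, in electronic energy at ωB97M-V/def2-TZVP//B3LYP-D3(BJ)/def2-SVP in the gas phase. Concerning that number, the blind forecast of 13.5 kcal/mol for the barrier in electronic energy above the separated molecules at ωB97M-V/def2-TZVP//B3LYP-D3(BJ)/def2-SVP in the gas phase came out 1.6 kcal/mol too low, which counts as a hit.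

Now the kinds of energy, one at a time. The first stop is a 17.0 kcal/mol barrier above the separated molecules, in electronic energy with zero-point energy at ωB97M-V/def2-TZVP//B3LYP-D3(BJ)/def2-SVP in the gas phase. The enthalpy of activation is the heat content of the saddle point minus that of the separated molecules, with vibrations and thermal motion counted in. Its value here is a 16.3 kcal/mol barrier above the separated molecules, in enthalpy at ωB97M-V/def2-TZVP//B3LYP-D3(BJ)/def2-SVP in the gas phase. Free energy is the next stop, at a 29.2 kcal/mol barrier above the separated molecules, in free energy (harmonic, 1 atm) at ωB97M-V/def2-TZVP//B3LYP-D3(BJ)/def2-SVP in the gas phase. With the low modes handled the other way, the climb stands at a 30.7 kcal/mol barrier above the separated molecules, in free energy (low modes after Grimme, 1 atm) at ωB97M-V/def2-TZVP//B3LYP-D3(BJ)/def2-SVP in the gas phase. The other standard state brings a 27.3 kcal/mol barrier above the separated molecules, in free energy (harmonic, 1 M) at ωB97M-V/def2-TZVP//B3LYP-D3(BJ)/def2-SVP in the gas phase. Its low-mode partner is a 28.8 kcal/mol barrier above the separated molecules, in free energy (low modes after Grimme, 1 M) at ωB97M-V/def2-TZVP//B3LYP-D3(BJ)/def2-SVP in the gas phase.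

Next, the level of theory. Turning to that question, keeping the structures of the saddle point and of the minima on both sides as B3LYP-D3(BJ)/def2-SVP gave them, the barrier in electronic energy above the separated molecules in the gas phase is 6.3 kcal/mol at B3LYP-D3(BJ)/def2-SVP, 13.9 kcal/mol at ωB97X-D/6-311+G(d,p), 15.9 kcal/mol at ωB97X-D/def2-TZVP and 15.1 kcal/mol at ωB97M-V/def2-TZVP. Taken one at a time, from B3LYP-D3(BJ)/def2-SVP to ωB97X-D/6-311+G(d,p)//B3LYP-D3(BJ)/def2-SVP the barrier, counted from the separated molecules, rises by 7.6 kcal/mol; both barriers are in electronic energy in the gas phase. In the same comparison, from B3LYP-D3(BJ)/def2-SVP to ωB97X-D/def2-TZVP//B3LYP-D3(BJ)/def2-SVP the barrier, counted from the separated molecules, rises by 9.6 kcal/mol; both barriers are in electronic energy in the gas phase.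

Last, where the step leads. The path lands at a -28.9 kcal/mol reaction energy between the minima at the two ends of the path, in electronic energy at B3LYP-D3(BJ)/def2-SVP in the gas phase. The calculation also has a -33.5 kcal/mol reaction energy between the minima at the two ends of the path, in electronic energy at ωB97M-V/def2-TZVP//B3LYP-D3(BJ)/def2-SVP in the gas phase. The two sides stand at a -39.5 kcal/mol reaction energy between the separate, relaxed molecules of the two sides, in electronic energy at ωB97M-V/def2-TZVP//B3LYP-D3(BJ)/def2-SVP in the gas phase. The blind forecast of -31.0 kcal/mol for the reaction energy in electronic energy between the separate, relaxed molecules of the two sides at ωB97M-V/def2-TZVP//B3LYP-D3(BJ)/def2-SVP in the gas phase came out 8.5 kcal/mol too high.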